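`COc1ccccc1[C:3]1=[C:7](C#N)[C@H:8]2O[C@@H:5]1[CH:9]=[CH:1]2>>COc1ccccc1[C:3]#[C:7]C#N.o1[cH:8][cH:1][cH:9][cH:5]1` is the 2-methoxyphenyl member and `COC(OC)[C:3]1=[C:7](C#N)[C@H:8]2O[C@@H:5]1[CH:9]=[CH:1]2>>COC(OC)[C:3]#[C:7]C#N.o1[cH:8][cH:1][cH:9][cH:5]1` the dimethoxymethyl member. Read from left to right, both reactions drawn here are of one class: each is a retro-Diels-Alder loss of an alkyne from a 7-oxanorbornadiene to a furan. Both reactants share one bicyclic core: a six-membered carbon ring with an oxygen atom bridging two of its carbons. C8 and C5 are the bridgeheads, each bonded to that oxygen; C8 is also joined to C7 and C1, and C5 to C3 and C9. C3 and C7 are linked by one double bond, C9 and C1 by another, and C9 and C1 each bear a hydrogen. A cyano group stands on C7 in both reactants. In both reactions two bonds break, C8-C7 and C5-C3, and no new bond forms. C3-C7 rises to a triple bond, C1-C9 drops to a single bond, and C8-C1 and C9-C5 each rise to a double bond. The oxygen keeps its bonds to C8 and C5. One product of both reactions is furan, `[cH:9]1[cH:1][cH:8]o[cH:5]1`, a five-membered ring. The other is an alkyne with C3 and C7 as its triple-bonded carbons: `COc1ccccc1[C:3]#[C:7]C#N` from the 2-methoxyphenyl member and `COC([C:3]#[C:7]C#N)OC` from the dimethoxymethyl member. The one group that differs sits on C3, an atom of the breaking C5-C3 bond. In the 2-methoxyphenyl member it is a benzene ring attached directly to C3, with a methoxy group on the ring carbon adjacent to the attachment point. In the dimethoxymethyl member it is a carbon attached directly to C3 that carries one hydrogen and two methoxy groups. Both kinds of energy rest on the geometries computed at B3LYP-D3(BJ)/def2-SVP, and the harmonic frequencies are computed there too; both members' barriers are counted from the reactant at its lowest located minimum; the level B3LYP-D3(BJ)/def2-SVP and the gas phase apply to every barrier here; which barrier is the lower is said only for gaps over 1.0 kcal/mol; the free energies are for 298.15 K, each molecule taken as an ideal gas at 1 atm. The barriers in electronic energy are 33.4 kcal/mol for the 2-methoxyphenyl member and 31.6 kcal/mol for the dimethoxymethyl member; the dimethoxymethyl member's is the lower by 1.8 kcal/mol. The 2-methoxyphenyl member's barrier stands at 30.1 kcal/mol and the dimethoxymethyl member's at 28.3 kcal/mol in free energy, a gap of 1.8 kcal/mol with the dimethoxymethyl member as the lower. With the change of the kind of energy the 2-methoxyphenyl member's barrier moves by -3.3 kcal/mol and the dimethoxymethyl member's by -3.3 kcal/mol: taken as the dimethoxymethyl member's barrier less the 2-methoxyphenyl member's, the gap is -1.8 kcal/mol before the change and after, the same to the tenth. Taking the counted pairs of the class together, 202 pairs of 157 reactions, a barrier's move has a median size of 3.7 kcal/mol, a gap's move one of 0.2 kcal/mol, and eight of ten gaps move by no more than 0.5 kcal/mol; 95 of the pairs have a gap that is called in electronic energy: in free energy the order is kept in 82 of these, turned round in none and too close to call in 13; the count takes in this pair too. If a further pair of this class is in question, the gap in electronic energy carries over to free energy as it is, within 0.5 kcal/mol in eight cases of ten; against a gap's 0.2 kcal/mol, a barrier's own median move is 3.7 kcal/mol: twice as much or more; what is counted is what the change of the kind of energy does to a pair's gap, not the error of the harmonic treatment. Here the gap moves by 0.0 kcal/mol, which is within the allowance of 0.5 kcal/mol; the order of the two holds, with the dimethoxymethyl member the lower in electronic energy as in free energy.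

How often such an estimate holds was counted on some computed cases of the class; for further cases it may hold less often.

B3LYP-D3(BJ)/def2-SVP puts the electronic barriers too low: on the same geometries ωB97M-V/def2-TZVP gives 40.5 kcal/mol for the 2-methoxyphenyl member and 40.1 kcal/mol for the dimethoxymethyl member. By those values the two barriers are too close to rank. In free energy, by the same corrections as above, they become 37.2 kcal/mol for the 2-methoxyphenyl member and 36.8 kcal/mol for the dimethoxymethyl member, so there the two barriers are too close to rank.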